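`O=[C:3]([N:7]=[N+:1]=[N-:9])[c:8]1ccccc1Cl>>[N:9]#[N:1].O=[C:3]=[N:7][c:8]1ccccc1Cl`

`N#Cc1cc[c:8]([C:3](=O)[N:7]=[N+:1]=[N-:9])cc1>>N#Cc1cc[c:8]([N:7]=[C:3]=O)cc1.[N:1]#[N:9]`

As drawn, from left to right, either reaction is a Curtius rearrangement.

The single change between the two structures is the group on the benzene ring: the 2-chlorophenyl member carries a chlorine, and the 4-cyanophenyl member carries a cyano group. Each reactant is an aroyl azide. The ring carbon C8 holds the carbonyl carbon C3, and C3 holds its oxygen and the azide chain, with N7 bonded to C3, N1 in the middle and N9 at the free end. The reacting atoms and bonds carry the same labels in both members. C8-C3 breaks and C8-N7 forms, so the ring ends up on N7. N7-N1 breaks, which leaves N1 and N9 as a molecule of nitrogen, and N1-N9 rises to a triple bond. C3-N7 rises to a double bond. C8 is the ring atom that loses one bond and gains another. The chlorine sits on a ring carbon next to C8, and the cyano group sits further off, on the ring carbon opposite C8. Neither group is on an atom that gains or loses a bond. The products are nitrogen and an aryl isocyanate, 2-chlorophenyl isocyanate in one member and 4-cyanophenyl isocyanate in the other.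

Each structure is optimised at B3LYP-D3(BJ)/def2-SVP, and the harmonic frequencies are computed on it at the same level; which barrier is the lower is said only for gaps over 1.0 kcal/mol; a barrier means, for both members, the height above the reactant at its lowest located minimum; the level B3LYP-D3(BJ)/def2-SVP and the gas phase hold for every barrier here; 298.15 K and 1 atm, ideal gas, are the conditions of the free energies. The 2-chlorophenyl member's barrier stands at 36.3 kcal/mol and the 4-cyanophenyl member's at 41.0 kcal/mol in electronic energy; the gap is 4.7 kcal/mol, and the lower barrier is the 2-chlorophenyl member's. The 2-chlorophenyl member comes to a barrier of 32.7 kcal/mol in free energy, the 4-cyanophenyl member to one of 36.1 kcal/mol: the 2-chlorophenyl member has the lower one, by 3.4 kcal/mol. With the change of the kind of energy the 2-chlorophenyl member's barrier moves by -3.6 kcal/mol and the 4-cyanophenyl member's by -4.9 kcal/mol; the 4-cyanophenyl member's barrier less the 2-chlorophenyl member's makes a gap of +4.7 kcal/mol before the change and of +3.4 kcal/mol after, a move of 1.3 kcal/mol. For the 297 pairs counted in this class, which 203 reactions make up, the same change of the kind of energy moves a barrier by 3.7 kcal/mol in the median and a pair's gap by 0.4 kcal/mol, sizes without sign; eight of ten gaps move by 0.6 kcal/mol or less; 146 of the pairs have a gap that is called in electronic energy: in free energy the order is kept in 126 of these, turned round in none and too close to call in 20; this pair is one of those counted. If a further pair of this class is in question, the gap in electronic energy stands for the gap in free energy, give or take 0.6 kcal/mol in eight cases of ten; a barrier by itself moves by 3.7 kcal/mol in the median, at least twice as far as a gap (0.4 kcal/mol); the 0.6 kcal/mol comes from the spread of the gaps' moves and holds nothing of the error of the harmonic treatment. This pair's gap moves by 1.3 kcal/mol, beyond the 0.6 kcal/mol that eight of ten keep; the order of the two holds, with the 2-chlorophenyl member the lower in electronic energy as in free energy.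

How often such an estimate holds was counted on some computed cases of the class; for further cases it may hold less often.

The electronic barriers are better taken from ωB97M-V/def2-TZVP, which on the same geometries gives 27.0 kcal/mol for the 2-chlorophenyl member and 31.9 kcal/mol for the 4-cyanophenyl member.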